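Which groups sit on the reacting atoms of this step, `c1cncc([C:8]2([N+:3](=[O:2])[O-:9])CCC[CH2:1]2)c1>>[O:2]=[N:3][OH:9].c1cncc([C:8]2=[CH:1]CCC2)c1`? As drawn, from left to right, this step is a five-centre loss of nitrous acid from a nitroalkane. C8 is a carbon of a cyclopentane ring and bears two substituents: the nitro group, bonded through N3, and a pyridine ring, bonded through a carbon with one further carbon between it and the ring nitrogen. C1 is the neighbour of C8 in the cyclopentane ring, a methylene carbon that carries H1.

How is the nitro group drawn? N3 has a positive formal charge, a double bond to O2 and a single bond to O9, and O9 has a negative formal charge.

What stands on the product side? There are two separate molecules. One is nitrous acid, in which N3 has a double bond to O2 and a single bond to O9, and O9 carries the former H1. The other is a cyclopentene bearing the pyridine ring on C8, and C1 in it has one hydrogen.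

Which bonds change? H1-O9 is new on the product side, while H1-C1 and C8-N3 are gone. H1 passes from C1 to O9. C1-C8 rises to a double bond.

Each reaction energy is taken between the separate, relaxed molecules of the two sides; the geometries come from B3LYP-D3(BJ)/def2-SVP and stay the same at both levels; all energies are electronic energies in the gas phase.

The reaction energy of this step is 13.8 kcal/mol at B3LYP/def2-SVP, 20.5 kcal/mol at B3LYP-D3(BJ)/def2-SVP, a shift of +6.7 kcal/mol.

Within the class, over 94 counted steps, the same change of level shifts the reaction energy by +5.4 kcal/mol in the median, by +4.0 kcal/mol to +7.0 kcal/mol in eight of ten; this step is not among those counted; it lies inside that span.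

For a further step in this class, the reaction energy at B3LYP-D3(BJ)/def2-SVP is estimated as the one at B3LYP/def2-SVP plus 5.4 kcal/mol, usually to within 1.6 kcal/mol (how far that span reaches from its median); the margin tells how well the one level can stand in for the other in this class, not how accurate either is.

Worked on this step, 13.8 kcal/mol plus 5.4 kcal/mol makes 19.2 kcal/mol; the value computed at B3LYP-D3(BJ)/def2-SVP is 20.5 kcal/mol, a gap of 1.3 kcal/mol, inside the margin; the rule aside, 6.7 kcal/mol separates the value at B3LYP/def2-SVP from the value at B3LYP-D3(BJ)/def2-SVP.

How often such an estimate holds was counted on some computed cases of the class; for further cases it may hold less often.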